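The bonds to be made and broken can be read from the reaction as drawn, `Fc1ccc([C:1]#[N+:4][O-:8])cc1.C[C:3](Br)=[CH2:7]>>C[C@:3]1(Br)[C:1](c2ccc(F)cc2)=[N:4][O:8][CH2:7]1`. Two bonds are new, C1-C3 and O8-C7, and no bond is drawn as breaking outright. The drawing shows a change of order at two positions instead: C1-N4, a triple bond in the reactant, is drawn as a double bond in the product, and C3-C7 drops to a single bond. O8-N4 is drawn as a single bond on both sides, with a positive formal charge on N4 and a negative one on O8 in the reactant and neither charge in the product.

Going through the left-hand side atom by atom places these changes. The nitrile oxide brings three atoms in a row, C1, N4 and O8, with the para-fluorophenyl group on C1. The alkene brings two atoms: C3, which carries a methyl group and a bromine, and C7, a methylene end. The new bonds join the ends of these two units, C1 to C3 and O8 to C7. The orientation is thus given by the drawing: the oxygen ends up on the methylene carbon, and the carbon bearing the aryl group ends up beside the carbon bearing the bromine.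

The product is a five-membered ring that runs C1, N4, O8, C7, C3 and back to C1. C3 now has four different neighbours, namely a methyl group, a bromine, C1 and C7, and the product is drawn with one configuration at this centre. At the transition state the reacting atoms form a ring of five atoms. How high is the barrier of this step?

No structure was relaxed in a solvent: each number there rests on single points at the gas-phase geometries and is set against the gas phase; energies are electronic, at B3LYP-D3(BJ)/def2-SVP, the barrier counted from the complex of the two partners; 0.5 kcal/mol or less counts as about the same.

For this step the calculation finds a barrier of 20.7 kcal/mol in the gas phase.

C3 keeps its methyl group and its bromine on both sides of the step.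

In acetonitrile the conductor-like model lowers the barrier by 0.4 kcal/mol and SMD lowers it by 0.2 kcal/mol: both count as about the same as in the gas phase.

C7 keeps both of its hydrogens as drawn.

In toluene the conductor-like model lowers the barrier by 0.2 kcal/mol and SMD raises it by 0.4 kcal/mol: both count as about the same as in the gas phase.

Between the two solvents in the conductor-like model the barrier differs by 0.2 kcal/mol, which counts as about the same.

By charge is meant the IAO charge.

The labelled atoms are, as drawn, C1, N4 and O8 of the nitrile oxide and C3 and C7 of the alkene; at them C1-C3 and O8-C7 form, and the bonds already present, C1-N4, C3-C7 and O8-N4, change their bond order, though O8-N4 changes only in its computed order.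

Signs aside, the labelled atoms bear 0.20 e less charge at the transition state than at the reactant end of the path.

Of every 100 steps computed alike whose labelled atoms bear over 0.10 e less charge, signs aside, at the transition state, acetonitrile in the conductor-like model lowers the barrier in 31, leaves it about the same in 36 and raises it in 33: this step is one of the 36 with about the same barrier; in SMD acetonitrile leaves this step's barrier about the same.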